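`Clc1ccc([N:1]=[N+:4]=[N-:5])cc1.COC(=O)C[C:7]#[CH:9]`

Two bonds have to be made in this step, N1-C9 and N5-C7, and as drawn none has to be broken outright. The reaction reads `Clc1ccc([N:1]=[N+:4]=[N-:5])cc1.COC(=O)C[C:7]#[CH:9]>>COC(=O)C[c:7]1[n:5][n:4][n:1](-c2ccc(Cl)cc2)[cH:9]1`. As drawn, from left to right, this step is a 1,3-dipolar cycloaddition of an azide to an alkyne.

The azide `Clc1ccc([N:1]=[N+:4]=[N-:5])cc1` holds a chain of three nitrogens, N1, N4 and N5, with N1 bonded to the chlorophenyl ring and N5 at the open end. N4 carries a formal positive charge and N5 a formal negative one. The chlorine stands para to N1 on that ring. The alkyne `COC(=O)C[C:7]#[CH:9]` ends in C9, which bears a hydrogen, and its other carbon, C7, bears the methylene group that leads on to the methyl ester. N4-N5 is drawn as a double bond and C9-C7 as a triple bond; both pairs of atoms stay bonded in the ring that forms. N1 joins C9 and N5 joins C7, so the two ends of the nitrogen chain close onto the two alkyne carbons. The drawn product `COC(=O)C[c:7]1[cH:9][n:1](-c2ccc(Cl)cc2)[n:4][n:5]1` has a five-membered ring with three nitrogens in it. C9 keeps its hydrogen and stands beside N1, while C7 keeps the side chain and stands beside N5. The chlorine and the ester group carry no label, and no bond of theirs changes as drawn. What the drawing leaves open is what this ring closure costs in energy and where along the path the crest stands.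

Two conventions hold from here on. Unless the sentence names something else, read every energy as electronic energy at B3LYP-D3(BJ)/def2-SVP in the gas phase and every barrier as measured from the complex of the two partners. By bond order is meant the Wiberg bond order in the IAO basis, by charge the IAO charge.

The pairs of atoms to look at are N1 with C9 and N5 with C7. 3% of the way along the stretch of the path in which the bonds change, the electronic energy at B3LYP-D3(BJ)/def2-SVP in the gas phase lies 14.1 kcal/mol above the complex of the two partners; N1-C9 measures 2.45 Å (bond order 0.08), N5-C7 measures 2.52 Å (0.07).

How high is the crest? The climb comes out as a barrier of 19.2 kcal/mol at B3LYP-D3(BJ)/def2-SVP in the gas phase, in electronic energy, above the complex of the two partners. Beside it stands a barrier of 23.4 kcal/mol at ωB97M-V/def2-TZVP//B3LYP-D3(BJ)/def2-SVP in the gas phase, in electronic energy, above the complex of the two partners.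

Where does the transition state lie? 31% of the stretch of the path in which the bonds change lies before the transition state. How far have the bond changes come there? Judged by how far the bond changes have come at the transition state, 22% on average (under 40% early, over 60% late), the transition state is early; the per cent of the stretch says where it lies on the way, which is another measure. The path has a single stage.

Beyond the crest, N1-C9 and N5-C7 are again the bonds to look at. 74% of the way along the stretch of the path in which the bonds change, the electronic energy at B3LYP-D3(BJ)/def2-SVP in the gas phase lies 13.2 kcal/mol below the complex of the two partners; N1-C9 measures 1.76 Å (bond order 0.86), N5-C7 measures 1.61 Å (0.97). From the point at 74% of that stretch the energy has 54.4 kcal/mol yet to fall to the minimum at the product end of the path. The calculation gives a -67.6 kcal/mol reaction energy at B3LYP-D3(BJ)/def2-SVP in the gas phase, in electronic energy, between the minima at the two ends of the path.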